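`c1ccc([C:1]#[N+:5][S-:8])cc1.COC(OC)[C:7]#[CH:4]`

One position varies in this series: C7, the alkyne carbon that carries a substituent. Four groups are tried on it: dimethoxymethyl, tert-butyl, 1,3-dioxolan-2-yl and trimethylsilyl. The four alkynes are `[CH:4]#[C:7]C(OC)OC`, `[CH:4]#[C:7]C(C)(C)C`, `[CH:4]#[C:7]C1OCCO1` and `[CH:4]#[C:7][Si](C)(C)C`. The other carbon of each triple bond is C4, which bears a hydrogen in all four. The partner is the same throughout: `[S-][N+]#Cc1ccccc1`, a chain of carbon, nitrogen and sulfur with a phenyl ring on the carbon, a positive charge drawn on nitrogen and a negative charge on sulfur.

What do the four members share? The reaction, drawn here for the dimethoxymethyl member, is `c1ccc([C:1]#[N+:5][S-:8])cc1.COC(OC)[C:7]#[CH:4]>>COC(OC)[c:7]1[s:8][n:5][c:1](-c2ccccc2)[cH:4]1`. Two new bonds form in every member. C1-C4 joins the carbon of the partner to the hydrogen-bearing alkyne carbon, and S8-C7 joins the sulfur to the carbon that carries the varied group. The product of this member is `COC(OC)c1cc(-c2ccccc2)ns1`. Its new ring has five atoms, with nitrogen and sulfur bonded to each other, the phenyl ring on the carbon beside nitrogen and the varied group on the carbon beside sulfur.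

Where does the variation sit relative to these bonds? The group stands directly on C7, one of the two carbons that take up a new bond. Its neighbour C4, the carbon that bonds to C1, carries hydrogen in each member.

How do the four groups sort as drawn? The atom bonded to the alkyne gives the first division. It is carbon in three members and silicon in the trimethylsilyl member. The tert-butyl and trimethylsilyl groups each have three methyl groups on that atom, and their drawings differ in that one atom alone. The dimethoxymethyl and 1,3-dioxolan-2-yl groups each have two oxygens and a hydrogen on that atom. In the first of these, each oxygen ends in a methyl group; in the second, the two oxygens are tied by a two-carbon bridge into a ring of five atoms. What stays open is how high each barrier lies, and which other quantity changes along with it.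

How high is the barrier with each group? Unless the sentence names something else, read every energy as electronic energy at ωB97M-V/def2-TZVP on geometries from B3LYP-D3(BJ)/def2-SVP in the gas phase and every barrier as measured from the complex of the two partners. The four groups can now be placed on one scale. In rising order of the barrier in electronic energy above the complex of the two partners at ωB97M-V/def2-TZVP//B3LYP-D3(BJ)/def2-SVP in the gas phase: the trimethylsilyl member, 14.8 kcal/mol; the tert-butyl member, 17.0 kcal/mol, and the 1,3-dioxolan-2-yl member, 17.5 kcal/mol, about the same; the dimethoxymethyl member, 19.2 kcal/mol. Between them, the four groups span a range of 4.4 kcal/mol between the lowest and the highest value of the barrier in electronic energy above the complex of the two partners at ωB97M-V/def2-TZVP//B3LYP-D3(BJ)/def2-SVP in the gas phase in the series.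

Which other quantity changes from member to member? All four paths end in the same kind of ring, with the group still on C7. Does the energy of the whole step vary among them as well? In rising order of the reaction energy in electronic energy between the minima at the two ends of the path at ωB97M-V/def2-TZVP//B3LYP-D3(BJ)/def2-SVP in the gas phase: the 1,3-dioxolan-2-yl member, -81.3 kcal/mol, and the dimethoxymethyl member, -81.2 kcal/mol, and the tert-butyl member, -80.4 kcal/mol, about the same; the trimethylsilyl member, -76.1 kcal/mol.

How far have the bonds come at the transition state? The bond orders are of Wiberg's kind, in the IAO basis, at B3LYP-D3(BJ)/def2-SVP. The transition state is early in all four members. Bond by bond, we can take the two members with three methyl groups on the atom bonded to C7 as one pair. For these, the calculation finds that C1-C4 has made 20% of its change in bond order at the transition state of the tert-butyl member, and S8-C7 has made 16% of its change in bond order. In the silicon case, C1-C4 has made 21% of its change in bond order at the transition state of the trimethylsilyl member, and S8-C7 has made 16% of its change in bond order. The two members with oxygens on that atom form the other pair. Here C1-C4 has made 18% of its change in bond order at the transition state of the dimethoxymethyl member, and S8-C7 has made 17% of its change in bond order. With the ring of the remaining group, C1-C4 has made 16% of its change in bond order at the transition state of the 1,3-dioxolan-2-yl member, and S8-C7 has made 17% of its change in bond order. For this pair, C1-C4 and S8-C7 are about equally far along at the transition state of the dimethoxymethyl member, and at the transition state of the 1,3-dioxolan-2-yl member, S8-C7 and C1-C4 are about equally far along.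

What do the optimised structures say about the distance across each forming bond? The bond at the hydrogen-bearing carbon is the place to begin. In rising order of the length of C1-C4 at the transition state: the trimethylsilyl member, 2.24 Å, and the tert-butyl member, 2.25 Å, about the same; the dimethoxymethyl member, 2.33 Å; the 1,3-dioxolan-2-yl member, 2.38 Å. Does the C1-C4 distance at the transition state go along with the barrier?

Among the four members, in three of the four pairs that differ in both, the lower barrier in electronic energy above the complex of the two partners at ωB97M-V/def2-TZVP//B3LYP-D3(BJ)/def2-SVP in the gas phase goes with the shorter C1-C4 distance at the transition state, in the other one with the longer; in one further pair the barrier differs though that distance does not.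

The other forming bond, S8-C7, sits at the carbon that carries the varied group. In rising order of the length of S8-C7 at the transition state: the 1,3-dioxolan-2-yl member, 2.70 Å, and the dimethoxymethyl member, 2.72 Å, about the same; the trimethylsilyl member, 2.90 Å, and the tert-butyl member, 2.92 Å, about the same. Does the S8-C7 distance at the transition state go along with the barrier?

Among the four members, in every pair that differs in both, the lower barrier in electronic energy above the complex of the two partners at ωB97M-V/def2-TZVP//B3LYP-D3(BJ)/def2-SVP in the gas phase goes with the longer S8-C7 distance at the transition state; in two further pairs the barrier differs though that distance does not.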